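How far along its path does the saddle point of this step lie, `C=[C:8]1[O:9][C:7](=O)[C@:2]1(C)CC#N>>C=[C:8]=[O:9].C[C:2](CC#N)=[C:7]=O`, and where does that stand among steps of its kind?

Two bonds have to break, C2-C8 and C7-O9, and two others, C2-C7 and O9-C8, each rise to a double bond. The step drawn here, read from left to right, is a [2+2] cycloreversion of a 4-alkylidene beta-lactone to two ketenes.

Let us go through the structures slowly. The reactant, `C=[C:8]1[O:9][C:7](=O)[C@:2]1(C)CC#N`, is built on a four-membered ring that holds three carbon atoms and one oxygen atom. Going round that ring, the members are C2, C7, O9 and C8, and C8 closes back onto C2. Take these four atoms in turn. C2 has four carbon neighbours: C7, C8, a methyl group and a cyanomethyl group, which is a methylene carrying the cyano group. It bears no hydrogen, and it is a stereocentre as drawn. C7 bears a carbonyl oxygen outside the ring, and its ring neighbours are C2 and O9. O9 bears no group at all; its two neighbours are C7 and C8. C8 bears a methylene end, joined by a double bond outside the ring, and its ring neighbours are O9 and C2.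

Now open the ring along the two bonds that break. One fragment holds C8, O9 and the methylene end. This is `C=[C:8]=[O:9]`, the parent ketene, in which O9-C8 is a double bond and C8 still has its double bond to the methylene end. The other fragment holds C2 and C7 with everything they carry. This is `C[C:2](=[C:7]=O)CC#N`, a ketene in which C2-C7 is a double bond and C7 still has its carbonyl oxygen. The methyl group and the cyanomethyl group stay on C2, which has three neighbours in this product and is a stereocentre no longer. The cyano group stays one methylene removed from C2. C2-C7 and O9-C8 are both ring bonds of the reactant, so nothing here joins atoms that start apart. One ring molecule goes in, and two open-chain molecules come out.

Counted from the minimum at the reactant end of the path, the energies are electronic, at B3LYP-D3(BJ)/def2-SVP in the gas phase; how far a bond has come is measured by the share made of its change in Wiberg bond order from end to end of the path. The step has a barrier of 47.0 kcal/mol and a reaction energy of +24.7 kcal/mol. At the saddle point C2-C8 measures 1.69 Å (bond order 0.67) and C7-O9 measures 2.42 Å (bond order 0.13). On the mean the two breaking bonds have come 59% of their way at the saddle point; the 53 steps of its class computed alike show a median of 57%, eight of ten between 54% and 62%: this step lies inside that span. Cut in two at their median reaction energy, +24.5 kcal/mol, these steps part so: the less uphill half has its saddle points at a median of 60%, the other half at 56%: in this class the bonds have come further at the saddle points of the less uphill steps; this step is of the more uphill half. Its class beside two others computed alike, in the order of their median reaction energies; each gives that median and the median of how far the bonds have come at the saddle points: a transfer of two hydrogens from a dihydroarene to an alkene, drawn as one step, 33 steps: -39.0 kcal/mol, 40%; a 1,3-dipolar cycloaddition of a nitrone to an imine, 62 steps: -12.4 kcal/mol, 44%; this step's class, 53 steps: +24.5 kcal/mol, 57%. Of every 100 steps of this step's class 0 have the bond in C2-C8's place further along at the saddle point, 98 the one in C7-O9's place, and in 2 the two are level or no call can be made; in this step C7-O9 is the further along. Within 5 points of the median of this step's class: there lie eight of ten or more of its steps, and so much a next step of the class has to allow for.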